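`CC(C)/[CH:2]=[CH:1]/[CH2:6][Si:9](F)(F)F`

Three fluorines and the methylene carbon C6 are the four substituents on silicon Si9 in the reaction `CC(C)/[CH:2]=[CH:1]/[CH2:6][Si:9](F)(F)F>>CC(C)[C@H:2]([CH:1]=[CH2:6])[Si:9](F)(F)F`. C6 bears two hydrogens and is joined to C1. C1 bears one hydrogen and stands in a carbon-carbon double bond to C2, drawn trans. C2 bears one hydrogen and an isopropyl group. The reactant is an open-chain alkene, with the trifluorosilyl group on the carbon next to one alkene carbon and the isopropyl group on the other alkene carbon. Silicon is the atom that moves: the Si9-C2 bond forms at the carbon that bears the isopropyl group, the Si9-C6 bond breaks at the methylene carbon, C1-C2 drops to a single bond, and C6-C1 rises to a double bond. The product is a terminal alkene with C6 as its methylene end, and C2 is now a stereocentre that bears the trifluorosilyl group beside the isopropyl group, with the configuration as drawn.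

The numbers of 34 reactions of our own computing, each, as drawn, a 1,3-silyl shift of an allylsilane, stand together on a card (a summary in numbers, counted over reactions of one class) of this reaction's class; they all start from an allylsilane with an (E) group at position 3 and three fluorines on silicon. A barrier counts from the minimum at the reactant end of the path; all energies are electronic, at ωB97M-V/def2-TZVP//B3LYP-D3(BJ)/def2-SVP in the gas phase. 47.0 kcal/mol is the card's median barrier, and 44.6 kcal/mol to 50.2 kcal/mol holds eight of ten of its barriers. On its own members, one left out at a time, the card's estimate errs by 1.5 kcal/mol on the mean and stays within two kcal/mol for 71% of them. The estimate for this reaction is 47.0 kcal/mol: the median of the members beside it. Calculated, this reaction's barrier is 46.9 kcal/mol. That lies inside the span of the card's middle eight tenths. The estimate stands 0.1 kcal/mol too high, which is smaller than the 1.5 kcal/mol that the card errs by on the mean. At the saddle point, eight of ten of the card's reactions show Si9-C2 at 2.14 Å to 2.20 Å; estimate 2.18 Å, calculation 2.16 Å; eight of ten of the card's reactions show Si9-C6 at 2.15 Å to 2.23 Å; estimate 2.21 Å, calculation 2.17 Å.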